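`C[CH:4]=[C:7]=O.C[CH:5]=[C:9]=O`

I start with what is drawn. One molecule, `CC=C=O`, stays the same in both reactions. It has a methyl group on C4, and C4 is double-bonded to C7. Its partner has C5 double-bonded to C9. C5 carries the group I vary: methyl in `CC=C=O`, trifluoromethyl in `O=[C:9]=[CH:5]C(F)(F)F`. Two bonds form, C4-C9 and C7-C5. C4-C7 and C5-C9 each drop to a single bond. The products are the four-membered rings `C[C@H:4]1[C:7](=O)[C@H:5](C)[C:9]1=O` and `C[C@H]1C(=O)[C@H](C(F)(F)F)C1=O`. That puts the changed group directly on an atom that gains a bond.

Before any number, the forecaster reasoned from the structures. The forecaster reasoned that the bond from C4 to C9 would decide the barrier. The trifluoromethyl group should pull electron density through C5 from the whole molecule. C9 should then be a better acceptor for C4. The methyl group on C4 would keep C4 a good nucleophile. C5 would be a poorer nucleophile toward C7, but the forecaster judged that this bond would form late and matter less. The forecaster concluded that the trifluoromethyl member would have the lower barrier, and it guessed a size for the gap.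

The level is ωB97M-V/def2-TZVP//B3LYP-D3(BJ)/def2-SVP in the gas phase and the energies are given in electronic energy, unless something else is named; a barrier is counted from the separated molecules. The blind forecast that the trifluoromethyl member would have the lower barrier holds: the barrier in electronic energy above the separated molecules at ωB97M-V/def2-TZVP//B3LYP-D3(BJ)/def2-SVP in the gas phase for the trifluoromethyl member, 15.8 kcal/mol, is lower than that for the methyl member, 18.2 kcal/mol. On the size of the difference, the blind forecast of 3.0 kcal/mol for the gap by which the trifluoromethyl member would lie below the other, both barriers taken in electronic energy above the separated molecules at ωB97M-V/def2-TZVP//B3LYP-D3(BJ)/def2-SVP in the gas phase, came out 0.6 kcal/mol too large, which counts as a hit. With the group swapped, the barrier in electronic energy above the separated molecules at ωB97M-V/def2-TZVP//B3LYP-D3(BJ)/def2-SVP in the gas phase of the methyl member lies 2.4 kcal/mol above that of the trifluoromethyl member.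

Now I look at each transition state. By bond order is meant the Wiberg bond order in the IAO basis, by charge the IAO charge, at B3LYP-D3(BJ)/def2-SVP. The group stands on C5. I ask about C7-C5 next. At the transition state of the methyl member, C7-C5 is less advanced than C4-C9. Then the other member: at the transition state of the trifluoromethyl member, C7-C5 is less advanced than C4-C9.

How far have the two forming bonds come? The mean share of their change in bond order that the two forming bonds have made at the transition state of the trifluoromethyl member, 48%, is larger than that at the transition state of the methyl member, 42%. Where on the path do the two saddle points stand? The transition state is central in both members.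

Then I check the charges on C5 and C9, the reacting atoms of the varied molecule. The charge on C5 at the transition state of the trifluoromethyl member, -0.41 e, is more negative than that at the transition state of the methyl member, -0.32 e. The charge on C9 at the transition state of the methyl member, 0.29 e, is more negative than that at the transition state of the trifluoromethyl member, 0.33 e. The remaining atoms and the evenness of the bonds I take in one line. The two members are about the same in the charge on C4, the charge on C7 and the synchronicity, all at the transition state.

Where does the step end? The reaction energy in electronic energy between the separate, relaxed molecules of the two sides at ωB97M-V/def2-TZVP//B3LYP-D3(BJ)/def2-SVP in the gas phase for the methyl member, -29.2 kcal/mol, is lower than that for the trifluoromethyl member, -26.4 kcal/mol.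

I close with a second pair of barriers: the barrier in electronic energy above the separated molecules at B3LYP-D3(BJ)/def2-SVP in the gas phase for the trifluoromethyl member, 12.6 kcal/mol, is lower than that for the methyl member, 14.5 kcal/mol.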